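`Clc1ccc([C:6]#[N+:8][O-:3])cc1.c1cncc([CH:7]=[CH2:5])c1`

Question: for this one step, on one set of geometries, how high is the barrier at each level of theory, and what reaction energy goes with it?

The bonds change in a ring of five reacting atoms at the saddle point, C6, N8, O3, C5 and C7, in the reaction `Clc1ccc([C:6]#[N+:8][O-:3])cc1.c1cncc([CH:7]=[CH2:5])c1>>Clc1ccc([C:6]2=[N:8][O:3][CH2:5][C@H:7]2c2cccnc2)cc1`. As drawn, from left to right, this step is a 1,3-dipolar cycloaddition of a nitrile oxide to an alkene.

In `Clc1ccc([C:6]#[N+:8][O-:3])cc1`, C6 carries the chlorophenyl ring and is joined by a triple bond to N8, which bears O3 with its negative charge. In `c1cncc([CH:7]=[CH2:5])c1`, C7 carries the pyridine ring and is joined by a double bond to the methylene end C5. Two bonds form, C6-C7 and O3-C5, and the product holds a new five-membered ring. C7-C5 drops to a single bond, and C6-N8, drawn triple on the left, is drawn double on the right.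

The saddle point and the minima on both sides were optimised at B3LYP-D3(BJ)/def2-SVP, and every other level is a single point on those geometries. Two questions stand open. How high is the barrier at the level of the geometries, and what is the reaction energy there? What do the other levels give for the same two quantities?

Energies are given in electronic energy at B3LYP-D3(BJ)/def2-SVP in the gas phase, unless something else is named, and a barrier is counted from the separated molecules. The calculation finds an 8.0 kcal/mol barrier in electronic energy above the separated molecules at B3LYP-D3(BJ)/def2-SVP in the gas phase. For the whole step it finds a reaction energy in electronic energy between the separate, relaxed molecules of the two sides at B3LYP-D3(BJ)/def2-SVP in the gas phase that comes to -41.7 kcal/mol.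

The next two levels share the basis set of the geometries. What does B3LYP/def2-SVP give? On those geometries it yields a 19.0 kcal/mol barrier in electronic energy above the separated molecules at B3LYP/def2-SVP//B3LYP-D3(BJ)/def2-SVP in the gas phase. For the whole step it returns a reaction energy in electronic energy between the separate, relaxed molecules of the two sides at B3LYP/def2-SVP//B3LYP-D3(BJ)/def2-SVP in the gas phase that comes to -32.8 kcal/mol. Set against B3LYP-D3(BJ)/def2-SVP, B3LYP/def2-SVP//B3LYP-D3(BJ)/def2-SVP raises the barrier, counted from the separated molecules, by 11.0 kcal/mol, both in electronic energy in the gas phase.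

And ωB97X-D/def2-SVP? On those geometries it yields an 11.2 kcal/mol barrier in electronic energy above the separated molecules at ωB97X-D/def2-SVP//B3LYP-D3(BJ)/def2-SVP in the gas phase. The two sides of the step are then separated by a reaction energy in electronic energy between the separate, relaxed molecules of the two sides at ωB97X-D/def2-SVP//B3LYP-D3(BJ)/def2-SVP in the gas phase that comes to -48.8 kcal/mol. Set against B3LYP-D3(BJ)/def2-SVP, ωB97X-D/def2-SVP//B3LYP-D3(BJ)/def2-SVP raises the barrier, counted from the separated molecules, by 3.2 kcal/mol, both in electronic energy in the gas phase.

What comes out when the basis set changes, at ωB97X-D/def2-TZVP? On the same geometries it yields a 14.1 kcal/mol barrier in electronic energy above the separated molecules at ωB97X-D/def2-TZVP//B3LYP-D3(BJ)/def2-SVP in the gas phase. For the two sides it returns a reaction energy in electronic energy between the separate, relaxed molecules of the two sides at ωB97X-D/def2-TZVP//B3LYP-D3(BJ)/def2-SVP in the gas phase that comes to -44.3 kcal/mol. Set against B3LYP-D3(BJ)/def2-SVP, ωB97X-D/def2-TZVP//B3LYP-D3(BJ)/def2-SVP raises the barrier, counted from the separated molecules, by 6.1 kcal/mol, both in electronic energy in the gas phase.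

Two levels remain on that basis set. What comes out of PBE0-D3(BJ)/def2-TZVP? On the same geometries it yields a 10.0 kcal/mol barrier in electronic energy above the separated molecules at PBE0-D3(BJ)/def2-TZVP//B3LYP-D3(BJ)/def2-SVP in the gas phase. The whole step comes with a reaction energy in electronic energy between the separate, relaxed molecules of the two sides at PBE0-D3(BJ)/def2-TZVP//B3LYP-D3(BJ)/def2-SVP in the gas phase that comes to -45.5 kcal/mol. Set against B3LYP-D3(BJ)/def2-SVP, PBE0-D3(BJ)/def2-TZVP//B3LYP-D3(BJ)/def2-SVP raises the barrier, counted from the separated molecules, by 2.0 kcal/mol, both in electronic energy in the gas phase.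

The last level, on the same geometries, yields a 15.2 kcal/mol barrier in electronic energy above the separated molecules at M06-2X/def2-TZVP//B3LYP-D3(BJ)/def2-SVP in the gas phase. For the whole step it returns a reaction energy in electronic energy between the separate, relaxed molecules of the two sides at M06-2X/def2-TZVP//B3LYP-D3(BJ)/def2-SVP in the gas phase that comes to -44.4 kcal/mol. Set against B3LYP-D3(BJ)/def2-SVP, M06-2X/def2-TZVP//B3LYP-D3(BJ)/def2-SVP raises the barrier, counted from the separated molecules, by 7.2 kcal/mol, both in electronic energy in the gas phase.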